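`C=[C:9]=[C:2](C)/[N:8]=[C:6](\C)N`

On first seeing the structures, the forecaster thought of a four-electron ring closure along the chain from C9 through C2 and N8 to C6. Look at the open form yourself: `C=[C:9]=[C:2](C)/[N:8]=[C:6](\C)N`. C9 is the middle carbon of the allene unit, C2 carries a methyl group and is tied to N8, and C6 bears a methyl group and an amino group. The closed form is `C=[C:9]1[C:2](C)=[N:8][C:6]1(C)N`. What has to happen? The C6-C9 bond forms, and the four labelled atoms make up a ring of four with a methylene group left outside it. As drawn, C2-C9 drops to a single bond, C2-N8 rises to a double bond, and C6-N8 drops to a single bond.

How did the forecast run from there? The forecaster reasoned that a small ring is costly to build and that the conjugation of the open chain would be given up along the way. It reasoned that the closure should therefore cost energy. From that the forecaster inferred that the transition state should resemble the ring, so that the new carbon-carbon contact would already be drawn in close there. For the barrier the forecaster argued that both costs would have to be paid at once, and it thought that the amino group and the reactive allene would ease the climb somewhat.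

Now to the calculation. You need the bookkeeping for the bonds before anything else: the bond orders are of Wiberg's kind, in the IAO basis and the charges are IAO charges, at B3LYP-D3(BJ)/def2-SVP. At the saddle point the calculation gives a C6-C9 distance of 2.16 Å at the transition state and a bond order of 0.39 for C6-C9. In the closed ring the calculation gives a C6-C9 distance of 1.55 Å at the product end of the path. How far along is the new bond? By the calculation, C6-C9 stands at 39% of its change in bond order at the transition state. Around the ring the calculation gives a bond order of 1.33 for C2-C9, a bond order of 1.51 for C2-N8 and a bond order of 1.21 for C6-N8. As for the course of the path, the path runs in one stage.

Now you need energies, and a convention for them: the level is ωB97M-V/def2-TZVP//B3LYP-D3(BJ)/def2-SVP in the gas phase and the energies are given in electronic energy, unless something else is named; a barrier is counted from the minimum at the reactant end of the path. For the climb the calculation gives a 30.5 kcal/mol barrier in electronic energy above the minimum at the reactant end of the path at ωB97M-V/def2-TZVP//B3LYP-D3(BJ)/def2-SVP in the gas phase. For the balance of the two ends the calculation gives a reaction energy of -0.2 kcal/mol in electronic energy between the minima at the two ends of the path at ωB97M-V/def2-TZVP//B3LYP-D3(BJ)/def2-SVP in the gas phase.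

That leaves the verdicts, item by item. On the height of the climb: the blind forecast of 31.0 kcal/mol for the barrier in electronic energy above the minimum at the reactant end of the path at ωB97M-V/def2-TZVP//B3LYP-D3(BJ)/def2-SVP in the gas phase came out 0.5 kcal/mol too high, which counts as a hit. On the C6-C9 distance: the blind forecast of 2.05 Å for C6-C9 at the transition state came out 0.11 Å too short, which counts as a hit. On the position of the saddle point along the path: the blind forecast that the transition state would be late does not hold: this is an early transition state.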